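What is the barrier of the step between the two molecules below, and how does that number move with the kind of energy and the level of theory? In `FC(F)[C:5]#[N+:8][CH2-:6]`, C5 carries the difluoromethyl group and is triply bonded to N8, which bears the formal positive charge. The methylene end C6, on the other side of N8, bears the formal negative charge. In `C/[N:1]=[CH:2]/CC(F)(F)F`, N1 carries a methyl group, and C2, doubly bonded to N1, carries a trifluoroethyl group. The whole step reads `FC(F)[C:5]#[N+:8][CH2-:6].C/[N:1]=[CH:2]/CC(F)(F)F>>C[N:1]1[CH2:6][N:8]=[C:5](C(F)F)[C@@H:2]1CC(F)(F)F`. Two bonds form, C5-C2 and C6-N1, while C2-N1 drops to a single bond and C5-N8 drops to a double bond. The product holds a five-membered ring. The step drawn here, read from left to right, is a 1,3-dipolar cycloaddition of a nitrile ylide to an imine.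

How high is the climb to the saddle point? How many values can that one saddle point take, and how far apart do they lie? Unless something else is named, barriers are counted from the complex of the two partners and given in electronic energy, in the gas phase, at ωB97M-V/def2-TZVP//B3LYP-D3(BJ)/def2-SVP. On that count, the calculation arrives at a barrier that comes to 12.5 kcal/mol above the complex of the two partners, in electronic energy at ωB97M-V/def2-TZVP//B3LYP-D3(BJ)/def2-SVP in the gas phase.

Now the kinds of energy, one at a time. With the zero-point term, the step has a barrier that comes to 12.8 kcal/mol above the complex of the two partners, in electronic energy with zero-point energy at ωB97M-V/def2-TZVP//B3LYP-D3(BJ)/def2-SVP in the gas phase. The next kind brings a barrier that comes to 11.9 kcal/mol above the complex of the two partners, in enthalpy at ωB97M-V/def2-TZVP//B3LYP-D3(BJ)/def2-SVP in the gas phase. Harmonic free energy then brings a barrier that comes to 14.8 kcal/mol above the complex of the two partners, in free energy (harmonic, 1 atm) at ωB97M-V/def2-TZVP//B3LYP-D3(BJ)/def2-SVP in the gas phase. The treatment of the low modes gives a barrier that comes to 14.0 kcal/mol above the complex of the two partners, in free energy (low modes after Grimme, 1 atm) at ωB97M-V/def2-TZVP//B3LYP-D3(BJ)/def2-SVP in the gas phase.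

A standard state names the reference concentration of a dissolved species, the concentration at which its free energy is quoted. Under that convention the harmonic treatment gives a barrier that comes to 14.8 kcal/mol above the complex of the two partners, in free energy (harmonic, 1 M) at ωB97M-V/def2-TZVP//B3LYP-D3(BJ)/def2-SVP in the gas phase. The low-mode treatment gives a barrier that comes to 14.0 kcal/mol above the complex of the two partners, in free energy (low modes after Grimme, 1 M) at ωB97M-V/def2-TZVP//B3LYP-D3(BJ)/def2-SVP in the gas phase.

What happens when the geometries stay and the level changes? Keeping the structures of the saddle point and of the minima on both sides as B3LYP-D3(BJ)/def2-SVP gave them, the barrier in electronic energy above the complex of the two partners in the gas phase is 12.9 kcal/mol at B3LYP-D3(BJ)/def2-SVP, 14.6 kcal/mol at B3LYP/6-31G(d), 11.8 kcal/mol at B3LYP-D3(BJ)/def2-TZVP, 14.1 kcal/mol at ωB97X-D/def2-SVP and 12.5 kcal/mol at ωB97M-V/def2-TZVP. Three of these levels can each be held against the level of the geometry itself. For the first of them, set against B3LYP-D3(BJ)/def2-SVP, B3LYP/6-31G(d)//B3LYP-D3(BJ)/def2-SVP raises the barrier, counted from the complex of the two partners, by 1.7 kcal/mol; both barriers are in electronic energy in the gas phase. For the second, set against B3LYP-D3(BJ)/def2-SVP, B3LYP-D3(BJ)/def2-TZVP//B3LYP-D3(BJ)/def2-SVP lowers the barrier, counted from the complex of the two partners, by 1.1 kcal/mol; both barriers are in electronic energy in the gas phase. For the third, set against B3LYP-D3(BJ)/def2-SVP, ωB97X-D/def2-SVP//B3LYP-D3(BJ)/def2-SVP raises the barrier, counted from the complex of the two partners, by 1.2 kcal/mol; both barriers are in electronic energy in the gas phase.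

Where does the step lead, once both new bonds stand in the ring? The step has a reaction energy that comes to -55.6 kcal/mol between the minima at the two ends of the path, in electronic energy at B3LYP-D3(BJ)/def2-SVP in the gas phase. It also has a reaction energy that comes to -61.7 kcal/mol between the minima at the two ends of the path, in electronic energy at ωB97M-V/def2-TZVP//B3LYP-D3(BJ)/def2-SVP in the gas phase.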